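In `C[C:6]#[N+:2][N-:9]/[CH:8]=[C:3](/C1CC1)[CH3:7]>>C/[CH:6]=[N:2]/[N:9]=[CH:8]\[C:3](C1CC1)=[CH2:7]`, where does H7 stand between C7 and C6 at the transition state? The step drawn here, read from left to right, is a [1,6] shift of hydrogen from a methyl group, cis to the dipole on the far carbon of the vinyl group, to the nitrile carbon of an N-vinyl nitrile imine, giving an azine. This shift is one of two rival steps of this nitrile imine, and this calculation does not show it to beat the other, ring closure to a 4H-pyrazole.

Read from the drawing, the reactant carries H7 on the methyl carbon C7. C7 is joined to C3, which also bears the cyclopropyl ring and is double-bonded to C8. C8 is joined to N9, which carries the formal negative charge, and N9 is joined to the positively charged N2. N2 is triple-bonded to C6, and C6 bears the second methyl group. For the hydrogen itself, H7-C6 forms and H7-C7 breaks. The rest of the chain has to be rewritten as well: C7-C3 rises to a double bond, C3-C8 drops to a single bond, C8-N9 rises to a double bond, and N2-C6 is drawn double in the product. The product carries no formal charges. Several questions are open from this drawing. How long are the two bonds to H7 at the saddle point? How far has each changed? Where do the bonds of the chain stand at that point? What charge does the hydrogen carry, and what does the passage cost?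

The two ends of the path supply the reference lengths: the calculation has H7-C7 at 1.11 Å at the reactant end of the path and H7-C6 at 1.10 Å at the product end of the path. For the hydrogen in transit, H7-C7 at the transition state, 1.34 Å, is shorter than H7-C6, 1.38 Å. Bond orders are Wiberg bond orders in the IAO basis and charges are IAO charges, at B3LYP-D3(BJ)/def2-SVP. The optimised structure has an H7-C6 bond order of 0.43 at the transition state and an H7-C7 bond order of 0.50. H7-C6 stands at 46% of its change in bond order, and H7-C7 stands at 48% of its change in bond order. On the question of how the two compare, H7-C7 and H7-C6 are about equally far along at the transition state. On average the two forming and breaking bonds stand at 47% of their change in bond order at the transition state, and the saddle point is central.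

What of the chain between the two carbons? The saddle point shows a C7-C3 bond order of 1.27 at the transition state, a C3-C8 bond order of 1.46 and a C8-N9 bond order of 1.34. Toward the nitrile carbon, the structure has an N2-N9 bond order of 1.37 and an N2-C6 bond order of 1.96. Along the path the bonds change in one stage.

What charge travels with the hydrogen? The calculation sets a charge of 0.13 e on H7 at the reactant end of the path beside a charge of 0.12 e on H7 at the transition state.

What remains is the cost of the passage and the place where the step ends. Here the level is ωB97X-D/def2-TZVP//B3LYP-D3(BJ)/def2-SVP in the gas phase, energies are told in enthalpy and a barrier is measured from the minimum at the reactant end of the path, save where something else is named. Crossing this saddle point takes an 18.3 kcal/mol barrier at ωB97X-D/def2-TZVP//B3LYP-D3(BJ)/def2-SVP in the gas phase, in enthalpy, above the minimum at the reactant end of the path. Beyond it, the path closes with a reaction energy of -24.7 kcal/mol at ωB97X-D/def2-TZVP//B3LYP-D3(BJ)/def2-SVP in the gas phase, in enthalpy, between the minima at the two ends of the path.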